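`C[SiH:9](C)[C:4](C1OCCO1)=[O:5]`

Look at the left-hand side of the drawing. C4 is a carbonyl carbon, double-bonded to O5. It carries Si9, and Si9 holds two methyl groups and one hydrogen. C4 is also joined to a ring carbon that is bonded to two oxygens. That ring has five members, two oxygens and three carbons.

The drawing in full is `C[SiH:9](C)[C:4](C1OCCO1)=[O:5]>>C[SiH:9](C)[O:5][C:4]C1OCCO1`.

The step drawn here, read from left to right, is a 1,2-shift of silicon from carbon to oxygen in an acylsilane.

Reading the two sides bond by bond, Si9-O5 forms and Si9-C4 breaks, and C4-O5 drops to a single bond. On the right, C4 has two bonds as drawn, one to O5 and one to the ring carbon. Si9 keeps its two methyl groups and its hydrogen.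

A chemist looking at this shift wants one number for it, and that raises some plain questions. How high is the saddle point? How far does the number move from one kind of energy to the next? How far does it move from one method to another on the same geometries? And where does the path end?

Any barrier needs its terms stated. Unless something else is named, an energy here is an electronic energy at ωB97M-V/def2-TZVP on geometries from B3LYP-D3(BJ)/def2-SVP in the gas phase, and a barrier is counted from the reactant at its lowest located minimum.

The calculation finds a 33.2 kcal/mol barrier in electronic energy above the reactant at its lowest located minimum at ωB97M-V/def2-TZVP//B3LYP-D3(BJ)/def2-SVP in the gas phase. That is the bare electronic figure, and the vibrational bookkeeping starts from there. With zero-point energy counted, the step has a 32.1 kcal/mol barrier in electronic energy with zero-point energy above the reactant at its lowest located minimum at ωB97M-V/def2-TZVP//B3LYP-D3(BJ)/def2-SVP in the gas phase.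

The enthalpy of activation is the heat that must go in at constant pressure to bring the reactant up to the saddle point. As enthalpy, the step shows a 31.8 kcal/mol barrier in enthalpy above the reactant at its lowest located minimum at ωB97M-V/def2-TZVP//B3LYP-D3(BJ)/def2-SVP in the gas phase.

Free energy comes next, and the step carries a 32.3 kcal/mol barrier in free energy (harmonic, 1 atm) above the reactant at its lowest located minimum at ωB97M-V/def2-TZVP//B3LYP-D3(BJ)/def2-SVP in the gas phase. Switching the standard state gives a 32.3 kcal/mol barrier in free energy (harmonic, 1 M) above the reactant at its lowest located minimum at ωB97M-V/def2-TZVP//B3LYP-D3(BJ)/def2-SVP in the gas phase. Changing how the low modes are handled gives a 32.3 kcal/mol barrier in free energy (low modes after Grimme, 1 atm) above the reactant at its lowest located minimum at ωB97M-V/def2-TZVP//B3LYP-D3(BJ)/def2-SVP in the gas phase. With both changes in place, the step has a 32.3 kcal/mol barrier in free energy (low modes after Grimme, 1 M) above the reactant at its lowest located minimum at ωB97M-V/def2-TZVP//B3LYP-D3(BJ)/def2-SVP in the gas phase.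

Now keep the structures fixed and swap only the method used for the energy. With the saddle point and the minima on both sides kept as optimised at B3LYP-D3(BJ)/def2-SVP, the barrier in electronic energy above the reactant at its lowest located minimum in the gas phase comes to 40.7 kcal/mol at B3LYP-D3(BJ)/def2-SVP, 37.7 kcal/mol at M06-2X/6-311+G(d,p), 40.1 kcal/mol at PBE0-D3(BJ)/def2-SVP, 40.6 kcal/mol at ωB97X-D/def2-SVP and 33.2 kcal/mol at ωB97M-V/def2-TZVP. Taking the method of the geometries as the reference, in electronic energy in the gas phase, the change from B3LYP-D3(BJ)/def2-SVP to M06-2X/6-311+G(d,p)//B3LYP-D3(BJ)/def2-SVP lowers the barrier, counted from the reactant at its lowest located minimum, by 3.0 kcal/mol. In electronic energy in the gas phase, the change from B3LYP-D3(BJ)/def2-SVP to PBE0-D3(BJ)/def2-SVP//B3LYP-D3(BJ)/def2-SVP moves the barrier, counted from the reactant at its lowest located minimum, by 0.6 kcal/mol, which counts as about the same. In electronic energy in the gas phase, the change from B3LYP-D3(BJ)/def2-SVP to ωB97X-D/def2-SVP//B3LYP-D3(BJ)/def2-SVP moves the barrier, counted from the reactant at its lowest located minimum, by 0.1 kcal/mol, which counts as about the same.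

And where does the step lead? The step has a reaction energy of 26.7 kcal/mol in electronic energy between the minima at the two ends of the path at ωB97M-V/def2-TZVP//B3LYP-D3(BJ)/def2-SVP in the gas phase. The path shows a reaction energy of 33.7 kcal/mol in electronic energy between the minima at the two ends of the path at B3LYP-D3(BJ)/def2-SVP in the gas phase.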